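Bonds to track, by atom label, in `O=[C:4]=[C:3](F)F.Cl[C:2]#[CH:1]>>O=[C:4]1[C:3](F)(F)[C:2](Cl)=[CH:1]1`. As drawn, from left to right, this step is a [2+2] cycloaddition of a ketene with an alkyne to a cyclobutenone. The ketene is `O=[C:4]=[C:3](F)F`: C4 is its central carbon, double-bonded to oxygen and to C3, and C3 carries two fluorines. The alkyne is `[CH:1]#[C:2]Cl`: a triple bond joins C2, which carries chlorine, to C1, which carries hydrogen. Two bonds form: C3-C2 forms between the two halogen-bearing carbons, and C4-C1 forms between the carbonyl carbon and the hydrogen-bearing carbon. No bond breaks outright as drawn: C3-C4 drops to a single bond and C1-C2 drops to a double bond. The product is `O=[C:4]1[CH:1]=[C:2](Cl)[C:3]1(F)F`, with C1, C2, C3 and C4 in a four-membered ring. A solvent model enters by single points alone, on the geometries optimised in the gas phase; each barrier stands above the separated molecules; the barriers told here are electronic energies, all at B3LYP-D3(BJ)/def2-SVP. For this step the calculation gives a barrier of 5.3 kcal/mol in the gas phase and of 3.7 kcal/mol in a conductor-like polarizable continuum model of acetonitrile, a shift of -1.6 kcal/mol with the change of medium. Looking at all 80 counted steps of this class, a median shift of -1.7 kcal/mol is found, and a span of -3.2 kcal/mol to -0.4 kcal/mol for eight of ten; this step is one of the counted; it lies within that span. If a further step of this class is in question, to get the barrier in the conductor-like model of acetonitrile, take 1.7 kcal/mol off the one in the gas phase; the margin that goes with the estimate is 1.5 kcal/mol (so far does the span reach from its median); no error of a continuum model is in that margin, only the spread of the shift; more than half of the median shift is margin here (1.5 kcal/mol of 1.7 kcal/mol): the direction carries to a further step, the size much less so. For the step at hand, 5.3 kcal/mol less 1.7 kcal/mol gives 3.6 kcal/mol, and the calculation in the conductor-like model of acetonitrile has 3.7 kcal/mol, so that 0.1 kcal/mol lies between the two, inside the margin; the barrier in the gas phase, left as it is, lies 1.6 kcal/mol from the value computed in the conductor-like model of acetonitrile.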